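Which bonds have to be made and broken in `CC(=O)[N-:4][N+:8](C)=[CH2:2].NC(=O)[CH:1]=[CH2:9]>>CC(=O)[N:4]1[N:8](C)[CH2:2][CH2:9][C@@H:1]1C(N)=O`, and what becomes of its barrier between two calculations?

Two bonds have to be made, C2-C9 and N4-C1, and none is broken outright. As drawn, from left to right, this step is a 1,3-dipolar cycloaddition of an azomethine imine to an alkene. The azomethine imine is `[CH2:2]=[N+:8](C)[N-:4]C(C)=O`. Its middle atom N8 carries the formal positive charge, a methyl group and a double bond to the methylene end C2. Its other end, N4, is joined to N8, carries the formal negative charge and bears an acetyl group. The alkene is `[CH2:9]=[CH:1]C(N)=O`, with its double bond between C9 and C1. C9 is the unsubstituted methylene end, and C1 bears one hydrogen and the carbamoyl group. C2-N8 drops to a single bond, and C9-C1 drops to a single bond. The product `CC(=O)[N:4]1[C@@H:1](C(N)=O)[CH2:9][CH2:2][N:8]1C` has a new five-membered ring of N4, N8, C2, C9 and C1, and both formal charges are gone. C1 is now a stereocentre, bearing the carbamoyl group and N4.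

Electronic energies in the gas phase, barriers from the separated molecules; both levels on geometries from B3LYP-D3(BJ)/def2-SVP. The path computed for this step runs through the exo saddle point. Between B3LYP-D3(BJ)/def2-SVP and B3LYP-D3(BJ)/def2-TZVP this step's barrier moves by +4.3 kcal/mol: from 2.1 kcal/mol to 6.4 kcal/mol. For that change the class's median is +4.2 kcal/mol over 97 steps computed alike; eight of ten lie between +3.5 kcal/mol and +5.0 kcal/mol; this step lies inside that span. Take the barrier at B3LYP-D3(BJ)/def2-SVP of a next step computed alike and add the median of its class; the barrier at B3LYP-D3(BJ)/def2-TZVP should lie within 0.8 kcal/mol of that: the sum lay that near in eight of ten or more of the steps counted. 4.3 kcal/mol is this step's miss with nothing added, 0.1 kcal/mol its miss with the median added (2.1 kcal/mol gives 6.3 kcal/mol, against 6.4 kcal/mol at B3LYP-D3(BJ)/def2-TZVP); the second is within the allowance. This step is one of the 97 steps counted.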